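Student: How high is the barrier for `C=C[N:3]=[N+:2]=[N-:7].CC(=O)N(C)C[C:8]#[CH:1]>>C=C[n:3]1[n:2][n:7][cH:1][c:8]1CN(C)C(C)=O`, and how much does the answer depend on the level of theory?

Tutor: Start with the bonds that have to be made. N3-C8 and N7-C1 form, and these two new bonds join the azide to the alkyne. Look at the atoms in turn. N3 is the azide nitrogen that carries the vinyl group, N2 is the central nitrogen with the positive formal charge, and N7 is the terminal nitrogen with the negative one. C1 is the alkyne carbon that carries hydrogen, and C8 is the alkyne carbon that carries the methylene group attached to the amide nitrogen. In `[CH:1]#[C:8]CN(C)C(C)=O`, C8 and C1 are joined by a triple bond. In the product they stand in a five-membered ring with N3, N2 and N7. The vinyl group stays on N3, and the side chain stays on C8.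

As drawn, from left to right, this step is a 1,3-dipolar cycloaddition of an azide to an alkyne.

Now to your question. The saddle point of this step and the minima on both sides were optimised at B3LYP-D3(BJ)/def2-SVP, and each other level is a single point on those geometries. Two things are open. What barrier does each level give? And how far does each one lie from the level of the geometry?

Unless something else is named, an energy here is an electronic energy at B3LYP-D3(BJ)/def2-SVP in the gas phase and a barrier is counted from the separated molecules. For the saddle point, the calculation gives a 10.1 kcal/mol barrier at B3LYP-D3(BJ)/def2-SVP in the gas phase, in electronic energy, above the separated molecules. The single points open with a 15.9 kcal/mol barrier at B3LYP/6-31G(d)//B3LYP-D3(BJ)/def2-SVP in the gas phase, in electronic energy, above the separated molecules. Another basis set brings a 17.3 kcal/mol barrier at B3LYP/def2-SVP//B3LYP-D3(BJ)/def2-SVP in the gas phase, in electronic energy, above the separated molecules. Turning to the remaining two levels, the calculation yields a 14.1 kcal/mol barrier at PBE0-D3(BJ)/def2-TZVP//B3LYP-D3(BJ)/def2-SVP in the gas phase, in electronic energy, above the separated molecules. The series closes with a 20.1 kcal/mol barrier at M06-2X/def2-TZVP//B3LYP-D3(BJ)/def2-SVP in the gas phase, in electronic energy, above the separated molecules.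

Now the reaction energies, in the order of the barriers. The step as a whole comes out with a reaction energy of -76.0 kcal/mol at B3LYP-D3(BJ)/def2-SVP in the gas phase, in electronic energy, between the separate, relaxed molecules of the two sides. Next stands a reaction energy of -70.9 kcal/mol at B3LYP/6-31G(d)//B3LYP-D3(BJ)/def2-SVP in the gas phase, in electronic energy, between the separate, relaxed molecules of the two sides. After it comes a reaction energy of -68.8 kcal/mol at B3LYP/def2-SVP//B3LYP-D3(BJ)/def2-SVP in the gas phase, in electronic energy, between the separate, relaxed molecules of the two sides. Then there is a reaction energy of -78.3 kcal/mol at PBE0-D3(BJ)/def2-TZVP//B3LYP-D3(BJ)/def2-SVP in the gas phase, in electronic energy, between the separate, relaxed molecules of the two sides. The series ends with a reaction energy of -72.0 kcal/mol at M06-2X/def2-TZVP//B3LYP-D3(BJ)/def2-SVP in the gas phase, in electronic energy, between the separate, relaxed molecules of the two sides.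

That leaves the distance of each barrier from the level of the geometry, taken in the same order. To begin, with B3LYP-D3(BJ)/def2-SVP as the reference, B3LYP/6-31G(d)//B3LYP-D3(BJ)/def2-SVP gives a barrier, counted from the separated molecules, that is 5.8 kcal/mol higher, in electronic energy in the gas phase. As for the dispersion term, at B3LYP-D3(BJ)/def2-SVP, in electronic energy, the D3(BJ) dispersion term lowers the barrier, counted from the separated molecules, by 7.2 kcal/mol. Third in the order, with B3LYP-D3(BJ)/def2-SVP as the reference, PBE0-D3(BJ)/def2-TZVP//B3LYP-D3(BJ)/def2-SVP gives a barrier, counted from the separated molecules, that is 4.0 kcal/mol higher, in electronic energy in the gas phase. And for the remaining level, with B3LYP-D3(BJ)/def2-SVP as the reference, M06-2X/def2-TZVP//B3LYP-D3(BJ)/def2-SVP gives a barrier, counted from the separated molecules, that is 10.0 kcal/mol higher, in electronic energy in the gas phase.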